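`F[C:2](=[CH2:7])/[CH:9]=[CH:6]/CCC/[CH:1]=[CH:5]/Cl`

A: Fluorine sits on C2, which also carries the methylene end C7 and is joined to C9. Chlorine sits on C5, doubly bonded to C1. Three methylene groups link C6 to C1. The step as drawn is `F[C:2](=[CH2:7])/[CH:9]=[CH:6]/CCC/[CH:1]=[CH:5]/Cl>>F[C:2]1=[CH:9][C@H:6]2CCC[C@@H:1]2[C@@H:5](Cl)[CH2:7]1`.

B: Which bonds must change?

A: C7-C5 and C6-C1 form. C2-C9 rises to a double bond. C7-C2, C9-C6 and C5-C1 drop to single bonds. The drawn product holds a five-membered ring fused to a six-membered ring.

B: And what do you call that?

A: The step drawn here, read from left to right, is an intramolecular Diels-Alder reaction.

B: Which ring fusion does this path have?

A: At the saddle point here, the ring fusion is trans.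

B: What would one expect from the structures alone?

A: The forecaster reasoned that neither the diene nor the dienophile was strongly activated. It expected no donor-acceptor pairing to lower the barrier. It reasoned that the tether would hold the two parts near each other. The forecaster expected a barrier in the range of unactivated cases of this ring size.

B: And the two new bonds?

A: The forecaster reasoned that the chain held C6 and C1 close, so it expected C6-C1 to be more advanced than C7-C5. It thought C7 had to reach the chlorine-bearing C5, so that bond should lag. It expected a single concerted event with no intermediate. The transition state should sit roughly midway along the path.

B: Now the calculation.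

A: What follows is electronic energy at B3LYP-D3(BJ)/def2-SVP in the gas phase, with each barrier counted from the minimum at the reactant end of the path, wherever nothing else is named. Charges are IAO charges and bond orders are Wiberg bond orders in the IAO basis.

B: Where do C7-C5 and C6-C1 stand near the start of the stretch?

A: At 2% of the stretch of the path in which the bonds change, the electronic energy at B3LYP-D3(BJ)/def2-SVP in the gas phase is 14.3 kcal/mol above the minimum at the reactant end of the path, with C7-C5 at 2.75 Å (bond order 0.05), C6-C1 at 2.57 Å (0.06).

B: Where does the transition state lie?

A: The transition state lies at 45% of the stretch of the path in which the bonds change. The blind forecast that the transition state would be central does not hold: early or late is judged here by the bond orders: on average the two forming bonds have come 36% of their way at the transition state (early under 40%, late over 60%), which makes it early; the place on the way, in per cent of the stretch, is a second measure.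

B: Do C6-C1 and C7-C5 change one after the other?

A: The blind forecast that C6-C1 would change before C7-C5 along the path does not hold: along the path C6-C1 and C7-C5 change together. At the transition state, C6-C1 and C7-C5 are about equally far along.

B: How high is the saddle point?

A: The calculation gives a barrier of 29.4 kcal/mol in electronic energy above the minimum at the reactant end of the path at ωB97M-V/def2-TZVP//B3LYP-D3(BJ)/def2-SVP in the gas phase. The path itself has a barrier of 25.7 kcal/mol in electronic energy above the minimum at the reactant end of the path at B3LYP-D3(BJ)/def2-SVP in the gas phase. The blind forecast of 27.0 kcal/mol for the barrier in electronic energy above the minimum at the reactant end of the path at B3LYP-D3(BJ)/def2-SVP in the gas phase came out 1.3 kcal/mol too high, which counts as a hit.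

B: How many stages are there?

A: The blind forecast that the path would run in one stage holds: the path runs in one stage.

B: Where do C7-C5 and C6-C1 stand near the close of the stretch?

A: At 99% of the stretch of the path in which the bonds change, the electronic energy at B3LYP-D3(BJ)/def2-SVP in the gas phase is 16.9 kcal/mol below the minimum at the reactant end of the path, with C7-C5 at 1.69 Å (bond order 0.94), C6-C1 at 1.66 Å (0.92). At 99% of that stretch the path is not yet at its end: the energy there lies 19.4 kcal/mol above the minimum at the product end of the path. The step carries a -36.3 kcal/mol reaction energy in electronic energy between the minima at the two ends of the path at B3LYP-D3(BJ)/def2-SVP in the gas phase.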